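`C[Si](C)(C)[C:7](=[CH2:2])/[C:6](Cl)=[CH:3]\[CH3:1]`

What is the barrier of the shift of H1 from C1 to C2 in `[CH2:2]=[C:7](/[C:6](Cl)=[CH:3]\[CH3:1])[Si](C)(C)C`, and how does that number vary with the kind of energy and the level of theory? The trimethylsilyl group sits on C7, next to the methylene end C2. The chlorine sits on C6, and C3 carries the methyl carbon C1, which holds H1. Along the chain C1, C3, C6, C7, C2, the H1-C1 bond breaks and the H1-C2 bond forms. C3-C6 and C7-C2 each drop to a single bond, while C1-C3 and C6-C7 each rise to a double bond.

The forecaster pictured a concerted cyclic shift of six electrons through a compact transition state. The forecaster judged the chlorine and the silyl group to be spectators on the frame. It expected a barrier close to that of the unsubstituted open-chain parent. The forecaster thought that the tetrasubstituted alkene of the product would be a gain. It reasoned that the groups gathered around that alkene would cost nearly as much, so it expected a step close to thermoneutral and slightly downhill.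

For the numbers, barriers are counted from the reactant at its lowest located minimum; unless something else is named they are given in electronic energy, in the gas phase, at ωB97M-V/def2-TZVP//B3LYP-D3(BJ)/def2-SVP. The calculation finds a 38.3 kcal/mol barrier in electronic energy above the reactant at its lowest located minimum at ωB97M-V/def2-TZVP//B3LYP-D3(BJ)/def2-SVP in the gas phase for this shift. The blind forecast of 34.0 kcal/mol for the barrier in electronic energy above the reactant at its lowest located minimum at ωB97M-V/def2-TZVP//B3LYP-D3(BJ)/def2-SVP in the gas phase lies 4.3 kcal/mol under the calculated value. Between the two sides stands a reaction energy of 0.7 kcal/mol in electronic energy between the separate, relaxed molecules of the two sides at ωB97M-V/def2-TZVP//B3LYP-D3(BJ)/def2-SVP in the gas phase. The blind forecast of -1.0 kcal/mol for the reaction energy in electronic energy between the separate, relaxed molecules of the two sides at ωB97M-V/def2-TZVP//B3LYP-D3(BJ)/def2-SVP in the gas phase lies 1.7 kcal/mol under the calculated value and counts as a hit.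

Now the kinds of energy, starting from the bare electronic one. The first correction brings a 35.8 kcal/mol barrier in electronic energy with zero-point energy above the reactant at its lowest located minimum at ωB97M-V/def2-TZVP//B3LYP-D3(BJ)/def2-SVP in the gas phase. Next comes a 35.0 kcal/mol barrier in enthalpy above the reactant at its lowest located minimum at ωB97M-V/def2-TZVP//B3LYP-D3(BJ)/def2-SVP in the gas phase. The step after that yields a 37.2 kcal/mol barrier in free energy (harmonic, 1 atm) above the reactant at its lowest located minimum at ωB97M-V/def2-TZVP//B3LYP-D3(BJ)/def2-SVP in the gas phase. The other standard state brings a 37.2 kcal/mol barrier in free energy (harmonic, 1 M) above the reactant at its lowest located minimum at ωB97M-V/def2-TZVP//B3LYP-D3(BJ)/def2-SVP in the gas phase. The treatment of low modes after Grimme places each vibration's entropy between that of a harmonic oscillator and that of a free rotor, the closer to the rotor the softer the vibration, while zero-point energy and enthalpy stay harmonic. This treatment brings a 36.8 kcal/mol barrier in free energy (low modes after Grimme, 1 atm) above the reactant at its lowest located minimum at ωB97M-V/def2-TZVP//B3LYP-D3(BJ)/def2-SVP in the gas phase. For the other standard state it brings a 36.8 kcal/mol barrier in free energy (low modes after Grimme, 1 M) above the reactant at its lowest located minimum at ωB97M-V/def2-TZVP//B3LYP-D3(BJ)/def2-SVP in the gas phase.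

Now the level of theory: on the geometries optimised at B3LYP-D3(BJ)/def2-SVP, the saddle point's and those of the minima on both sides, the barrier in electronic energy above the reactant at its lowest located minimum in the gas phase comes to 33.7 kcal/mol at B3LYP-D3(BJ)/def2-SVP, 36.0 kcal/mol at B3LYP/6-31G(d), 37.7 kcal/mol at M06-2X/6-311+G(d,p), 37.5 kcal/mol at M06-2X/6-31G(d) and 38.3 kcal/mol at ωB97M-V/def2-TZVP. Each of these levels also stands at its own distance from the level of the geometries. Set against B3LYP-D3(BJ)/def2-SVP, B3LYP/6-31G(d)//B3LYP-D3(BJ)/def2-SVP raises the barrier, counted from the reactant at its lowest located minimum, by 2.3 kcal/mol, both in electronic energy in the gas phase. In the same way, set against B3LYP-D3(BJ)/def2-SVP, M06-2X/6-31G(d)//B3LYP-D3(BJ)/def2-SVP raises the barrier, counted from the reactant at its lowest located minimum, by 3.8 kcal/mol, both in electronic energy in the gas phase. And set against B3LYP-D3(BJ)/def2-SVP, M06-2X/6-311+G(d,p)//B3LYP-D3(BJ)/def2-SVP raises the barrier, counted from the reactant at its lowest located minimum, by 4.0 kcal/mol, both in electronic energy in the gas phase.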